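I start at the reactant end, with every bond still as drawn. The step in front of me is `Clc1ccccc1[C:5]#[N+:7][S-:6].CS[CH:4]=[CH2:9]>>CS[C@H:4]1[C:5](c2ccccc2Cl)=[N:7][S:6][CH2:9]1`.

I take the left side apart. In `Clc1ccccc1[C:5]#[N+:7][S-:6]`, C5 carries an aryl ring and a triple bond to N7, and N7 carries S6. The formal plus sits on N7, the formal minus on S6. The chlorine stands on the ring carbon next to the one bonded to C5. In `CS[CH:4]=[CH2:9]`, C4 carries the methylthio group and a double bond to C9. C9 is the methylene end.

Now the right side. The product `CS[C@@H:4]1[CH2:9][S:6][N:7]=[C:5]1c1ccccc1Cl` holds a five-membered ring. I walk around it: C4, C5, N7, S6, C9, and back to C4. The formal charges are gone. C4 keeps the methylthio group, and C5 keeps the aryl ring.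

So I can write my list. Two bonds form, C5-C4 and S6-C9. C5-N7 is drawn triple on the left and double on the right. C4-C9 is drawn double on the left and single on the right. That makes four bonds to follow.

The step drawn here, read from left to right, is a 1,3-dipolar cycloaddition of a nitrile sulfide to an alkene.

I fix my terms now. The level is B3LYP-D3(BJ)/def2-SVP in the gas phase and the energies are given in electronic energy, unless something else is named; a barrier is counted from the complex of the two partners. The charges are IAO charges and the bond orders are of Wiberg's kind, in the IAO basis.

I look at C5 and C4, then at S6 and C9. In the calculation, 23% into the stretch of the path in which the bonds change, the electronic energy at B3LYP-D3(BJ)/def2-SVP in the gas phase stands at 13.6 kcal/mol above the complex of the two partners; C5-C4 is 2.43 Å long (bond order 0.13), S6-C9 is 2.74 Å long (0.16).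

I keep my eye on the same two pairs of atoms. Where does the transition state lie? The transition state lies at 40% of the stretch of the path in which the bonds change. How far have the bond changes come there? Judged by how far the bond changes have come, the transition state is early. How high does that saddle point stand? The calculation gives a barrier of 16.2 kcal/mol in electronic energy above the complex of the two partners at B3LYP-D3(BJ)/def2-SVP in the gas phase. Beside it stands a barrier of 18.4 kcal/mol in electronic energy above the complex of the two partners at ωB97M-V/def2-TZVP//B3LYP-D3(BJ)/def2-SVP in the gas phase.

Now the two new bonds against each other. How do S6-C9 and C5-C4 stand at the transition state? S6-C9 and C5-C4 are about equally far along at the transition state. How many stages does the path have? Along the path the bonds change in one stage. Where is each new bond half changed? C5-C4 is half changed at 52% of the stretch of the path in which the bonds change, and S6-C9 is half changed at 52% of that stretch.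

I read C5-C4 and S6-C9 once again. 76% into the stretch of the path in which the bonds change, the electronic energy at B3LYP-D3(BJ)/def2-SVP in the gas phase stands at 2.8 kcal/mol below the complex of the two partners; C5-C4 is 1.73 Å long (bond order 0.83), S6-C9 is 2.34 Å long (0.77).

The point at 76% of that stretch is not the path's end: its energy stands 29.3 kcal/mol above the minimum at the product end of the path. In the calculation, the step carries a -32.1 kcal/mol reaction energy in electronic energy between the minima at the two ends of the path at B3LYP-D3(BJ)/def2-SVP in the gas phase. B3LYP-D3(BJ)/def2-SVP puts this step's reaction energy too high: on the same geometries ωB97M-V/def2-TZVP gives -41.6 kcal/mol.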